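`CC(=O)[N-:3]/[N+:6](C)=[N:5]/C.[CH:9]#[CH:2]`

Two bonds have to form in this step: N5-C9 and N3-C2. N5-N6 drops to a single bond, and C9-C2, a triple bond in `C#C`, ends as a double bond. Here is the whole reaction with its labels: `CC(=O)[N-:3]/[N+:6](C)=[N:5]/C.[CH:9]#[CH:2]>>CC(=O)[N:3]1[N:6](C)[N:5](C)[CH:9]=[CH:2]1`.

Now look at `C/[N:5]=[N+:6](\C)[N-:3]C(C)=O`. N3 carries the negative formal charge and the acetyl group. It is bonded to N6, which carries the positive formal charge and a methyl group, and N5 bears the other methyl group. What do you get when the chain of three nitrogens meets the two carbons? The product, `CC(=O)N1C=CN(C)N1C`, holds a five-membered ring made of three nitrogens and two carbons.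

This one step passes one saddle point, and you want its barrier. Which number do you write down? In which kind of energy, and counted from where?

You need a convention before any value: the level is ωB97M-V/def2-TZVP//B3LYP-D3(BJ)/def2-SVP in the gas phase and the energies are given in electronic energy, unless something else is named; a barrier is counted from the separated molecules. For this step the calculation gives a 14.4 kcal/mol barrier in electronic energy above the separated molecules at ωB97M-V/def2-TZVP//B3LYP-D3(BJ)/def2-SVP in the gas phase.

What happens when you go beyond the bare electronic energy? Zero-point energy comes next, and with it the step has a 15.9 kcal/mol barrier in electronic energy with zero-point energy above the separated molecules at ωB97M-V/def2-TZVP//B3LYP-D3(BJ)/def2-SVP in the gas phase. For enthalpy the calculation arrives at a 14.7 kcal/mol barrier in enthalpy above the separated molecules at ωB97M-V/def2-TZVP//B3LYP-D3(BJ)/def2-SVP in the gas phase. Free energy brings a 27.0 kcal/mol barrier in free energy (harmonic, 1 atm) above the separated molecules at ωB97M-V/def2-TZVP//B3LYP-D3(BJ)/def2-SVP in the gas phase. Read as a shift, going from electronic energy to free energy (harmonic, 1 atm) at B3LYP-D3(BJ)/def2-SVP in the gas phase raises the barrier, counted from the separated molecules, by 12.6 kcal/mol.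

And the soft vibrations? The treatment of low modes after Grimme places the entropy of each vibration between that of a harmonic oscillator and that of a free rotor, nearer the rotor the softer the vibration, while zero-point energy and enthalpy stay harmonic. With that treatment the step shows a 26.5 kcal/mol barrier in free energy (low modes after Grimme, 1 atm) above the separated molecules at ωB97M-V/def2-TZVP//B3LYP-D3(BJ)/def2-SVP in the gas phase.

What about the standard state? Take the harmonic treatment again, and you find a 25.1 kcal/mol barrier in free energy (harmonic, 1 M) above the separated molecules at ωB97M-V/def2-TZVP//B3LYP-D3(BJ)/def2-SVP in the gas phase. With the low modes after Grimme, the result is a 24.6 kcal/mol barrier in free energy (low modes after Grimme, 1 M) above the separated molecules at ωB97M-V/def2-TZVP//B3LYP-D3(BJ)/def2-SVP in the gas phase.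

So far, every count has begun at the separated molecules. Where else can you begin? From a second zero, the calculation reports a 19.8 kcal/mol barrier in electronic energy above the complex of the two partners at ωB97M-V/def2-TZVP//B3LYP-D3(BJ)/def2-SVP in the gas phase. For free energy, the same start carries a 24.3 kcal/mol barrier in free energy (harmonic, 1 atm) above the complex of the two partners at ωB97M-V/def2-TZVP//B3LYP-D3(BJ)/def2-SVP in the gas phase.

How far apart do the two zeros lie? Counted from the complex of the two partners the barrier in electronic energy at B3LYP-D3(BJ)/def2-SVP in the gas phase is 7.1 kcal/mol higher than counted from the separated molecules. The depth of the complex is no sharp number here: in a double-zeta basis close partners borrow each other's basis functions, and that lowers both the complex and the transition state by a few kcal/mol against the separated molecules.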